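The bonds to be made and broken are named by the atom labels of the reaction as drawn, `CC(C)(C)Oc1cc[c:8](-[c:6]2[n:7][o:3][c:5](=O)[o:9]2)o1>>CC(C)(C)Oc1cc[c:8]([N:7]=[C:6]=[O:9])o1.O=[C:5]=[O:3]`. As drawn, from left to right, this step is a loss of carbon dioxide from a dioxazolone to an isocyanate (the Lossen type). One bond forms, C8-N7, and three break: C8-C6, N7-O3 and C5-O9. Two other bonds change their order: C6-O9 rises to a double bond, and O3-C5 rises to a double bond.

The reactant `CC(C)(C)Oc1cc[c:8](-[c:6]2[n:7][o:3][c:5](=O)[o:9]2)o1` holds two five-membered rings joined by the single bond C8-C6. One ring is a furan. Its ring oxygen stands between C8 and a second ring carbon, and this second carbon bears a tert-butoxy group, whose oxygen links the ring to a carbon with three methyl groups. The two remaining furan carbons bear hydrogen alone. The other ring is the dioxazolone, with the atoms C6, N7, O3, C5 and O9 in that order round it. C6, the ring carbon attached to the furan, is bonded to N7 and O9 within the ring. N7 and O3 are adjacent ring atoms, and C5 lies between the two ring oxygens O3 and O9 and carries an exocyclic carbonyl oxygen. The substituent at C8 is the whole dioxazolone ring, and the tert-butoxy group lies outside the set of labelled atoms.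

In the products the dioxazolone ring is gone. C8 now bears N7, and the chain of N7, C6 and O9 is the isocyanate group of `CC(C)(C)Oc1ccc(N=C=O)o1`. C5, with O3 and its carbonyl oxygen, leaves as carbon dioxide, `O=C=O`.

On geometries from B3LYP-D3(BJ)/def2-SVP throughout: electronic energies in the gas phase, with barriers from the reactant at its lowest located minimum. This step's barrier reads 37.8 kcal/mol at B3LYP-D3(BJ)/def2-SVP and 33.9 kcal/mol at B3LYP-D3(BJ)/def2-TZVP, a move by -3.9 kcal/mol. Among the 132 steps of its class computed alike the median move is -3.9 kcal/mol; between -4.5 kcal/mol and -3.1 kcal/mol lie eight of ten: this step lies inside that span. What to allow for on a next step of this class computed alike: 0.8 kcal/mol around the barrier at B3LYP-D3(BJ)/def2-SVP with the class's median added, as in eight of ten or more of these steps. For this step the sum is 33.9 kcal/mol and the barrier at B3LYP-D3(BJ)/def2-TZVP 33.9 kcal/mol: 0.0 kcal/mol apart, within the allowance. With the geometries unchanged, a better level, ωB97M-V/def2-TZVP, gives this step a barrier of 42.1 kcal/mol.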